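My molecule: `Brc1ccc[cH:1][c:6]1[NH:2][C:4](=[O:3])[CH2:7]N1CCN(c2ccccc2)CC1`

I start at the phenyl ring at the far end. It sits on a nitrogen of a piperazine ring. The other nitrogen of that ring is bonded to C7, and C7 is bonded to C4. C4 carries O3 and meets N2. N2 holds H2 and C6. C6 belongs to a benzene ring, with C1 on one side and a bromine-bearing carbon on the other. The moving part is C4-N2. What happens here is a turn about the carbon-nitrogen bond in an N-aryl amide. The side of O3 is held by H2 in the first minimum and by C6 in the second minimum.

The forecaster saw the aryl ring beside C7 in the first minimum and took that form for the less favoured cis arrangement of a secondary amide. The second minimum looked like the ordinary trans amide, and the forecaster judged the motion downhill. Several gains seemed to add up: the inherent trans preference, a bromoaryl ring clear of the methylene and piperazine arm, a contact from H2 to the piperazine nitrogen on C7 and to the ortho bromine, and a weak contact from C1 to O3, all counting fully in the gas phase. The barrier, the forecaster reasoned, came from breaking the amide resonance, and the usual cost for an anilide from its trans form was the place to begin. The aryl ring competed for the nitrogen lone pair, though the ortho bromine twisted it and weakened that competition. Starting from the higher cis minimum removed the energy gap from that cost, while the transition state kept little of the hydrogen bonding. There the nitrogen was expected to pyramidalise, its lone pair leaving the carbonyl, and C4-N2 to stretch toward a single bond.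

Now the calculation. The source of both geometries and energies is a neural network potential named OrbMol v2. I read the axis first. C4-N2 runs from 1.38 Å in the first minimum to 1.45 Å at the saddle point and to 1.37 Å in the second minimum. The guess for the axis at the transition state, 1.43 Å, proved 0.02 Å too short. Next I look at the nitrogen. The sum of the three bond angles at N2 goes from 358° in the first minimum to about 340° in the transition structure and to 360° in the second minimum. Then the carbonyl. In the first minimum C4-O3 is 1.21 Å, at the saddle point 1.20 Å, in the second minimum 1.21 Å. The potential was built to copy ωB97M-V in def2-TZVPD. I follow the torsions around the axis. In the first minimum the torsion angle O3-C4-N2-H2 is about -10°, at the saddle point 51°, in the second minimum about -175°. The dihedral angle O3-C4-N2-C6 reads -79° at the transition state, against about -170° in the first minimum and about 0° in the second minimum. At the saddle point both groups on N2 lean toward O3, one on each face of the carbonyl plane. I check the neighbouring bonds. The twist about N2-C6 (zero when flat) reads about 25° at the saddle, against about 85° in the first minimum and about 15° in the second minimum. A turn about N2-C6 comes with the motion. C4-C7 turns as well on the way.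

Now the energies. The measure is gas-phase electronic energy, from the starting form. The path climbs over a barrier of 14.6 kcal/mol. The path was followed from a single starting conformer. I set the forecast beside that. The forecast of 13.0 kcal/mol for the barrier turned out 1.6 kcal/mol too low. I also note 17.2 kcal/mol for the reverse step. Counted from the start, the final form is 2.6 kcal/mol lower. On the end minus the start the forecaster said -6.5 kcal/mol, which is 3.9 kcal/mol too low. Just one of the two paths over the top was computed.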